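`FC(F)[CH2:3][OH:7].C[C:9](C)=[N:4]c1cccc(Cl)c1>>FC(F)[CH:3]=[O:7].C[CH:9](C)[NH:4]c1cccc(Cl)c1`

`FC(F)[CH2:3][OH:7].CC[N:4]=[C:9](C)C>>FC(F)[CH:3]=[O:7].CC[NH:4][CH:9](C)C`

As drawn, from left to right, either reaction is an uncatalysed transfer of two hydrogens from an alcohol to an imine.

The 3-chlorophenyl member and the ethyl member share one alcohol, `[OH:7][CH2:3]C(F)F`. In it, C3 carries O7, H3, a second hydrogen and a carbon with two fluorine atoms, and O7 carries H7. Both imines also share their carbon end: C9 bears two methyl groups and is double-bonded to N4. In both reactions, H3 passes from carbon to carbon and H7 from oxygen to nitrogen. The H3-C3 bond breaks and the H3-C9 bond forms. The O7-H7 bond breaks and the H7-N4 bond forms. C3-O7 rises to a double bond, and C9-N4 drops to a single bond.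

The one changed group is the substituent on N4, and it sits directly on an atom that gains a bond to hydrogen. In the 3-chlorophenyl member, N4 is bonded to a carbon of a benzene ring, and the chlorine stands meta to that carbon. In the ethyl member, N4 is bonded to the methylene carbon of an ethyl group. No bond within either group forms or breaks. Both reactions give the aldehyde `[O:7]=[CH:3]C(F)F`. The second product is the secondary amine `C[CH:9](C)[NH:4]c1cccc(Cl)c1` in the 3-chlorophenyl member and `CC[NH:4][CH:9](C)C` in the ethyl member. In each amine, N4 carries the former H7, the changed group and C9, which now bears the former H3 and the two methyl groups.

A gap is called only where it is larger than 1.0 kcal/mol; all barriers here come from one level, B3LYP-D3(BJ)/def2-SVP, in the gas phase; either member's barrier starts from the separated molecules; the geometries come from B3LYP-D3(BJ)/def2-SVP for both kinds of energy, the harmonic frequencies from the same level; a zero-point-corrected energy holds the electronic energy and the zero-point energy of the harmonic vibrations.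

In electronic energy the barrier is 16.4 kcal/mol for the 3-chlorophenyl member and 13.3 kcal/mol for the ethyl member: the ethyl member has the lower barrier, by 3.1 kcal/mol.

The barriers in the zero-point-corrected energy are 15.4 kcal/mol for the 3-chlorophenyl member and 12.8 kcal/mol for the ethyl member, a gap of 2.6 kcal/mol with the ethyl member as the lower.

The change from electronic energy to the zero-point-corrected energy moves the 3-chlorophenyl member's barrier by -1.0 kcal/mol and the ethyl member's by -0.5 kcal/mol; the gap between the two, counted as the ethyl member's barrier less the 3-chlorophenyl member's, changes from -3.1 kcal/mol to -2.6 kcal/mol, by 0.5 kcal/mol.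

Among 192 counted pairs that 189 reactions of the class form, a barrier's move has a median size of 1.6 kcal/mol, a gap's move one of 0.2 kcal/mol, and eight of ten gaps move by no more than 0.6 kcal/mol; of the 103 pairs whose gap is called in electronic energy, the order in the zero-point-corrected energy is the same in 94, the reverse in none and too close to call in 9; this pair is one of those counted.

When a further pair of the class is taken up, the gap in electronic energy stands for the gap in the zero-point-corrected energy, give or take 0.6 kcal/mol in eight cases of ten; against a gap's 0.2 kcal/mol, a barrier's own median move is 1.6 kcal/mol: twice as much or more; what is counted is what the change of the kind of energy does to a pair's gap, not the error of the harmonic treatment.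

This pair's gap moves by 0.5 kcal/mol, within the allowance of 0.6 kcal/mol; the order of the two holds, with the ethyl member the lower in electronic energy as in the zero-point-corrected energy.

How often such an estimate holds was counted on some computed cases of the class; for further cases it may hold less often.

Outside that comparison, on the same geometries, the more reliable ωB97M-V/def2-TZVP gives electronic barriers of 28.9 kcal/mol for the 3-chlorophenyl member and 25.0 kcal/mol for the ethyl member.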